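`CC[S@:3](=O)[O:6][CH2:7][C:1]#[C:8]c1c(F)c(F)c(F)c(F)c1F>>CC[S@:3](=O)(=[O:6])[C:8](c1c(F)c(F)c(F)c(F)c1F)=[C:1]=[CH2:7]`

`CC[S@:3](=O)[O:6][CH2:7][C:1]#[C:8]c1ccc(OC)cc1>>CC[S@:3](=O)(=[O:6])[C:8](c1ccc(OC)cc1)=[C:1]=[CH2:7]`

The two reactions drawn here belong to one class: read from left to right, each is a [2,3] rearrangement of a propargyl sulfinate to an allenyl sulfone.

Both reactions share one reacting skeleton. In each reactant, S3 carries an ethyl group, a doubly bonded oxygen and O6, and O6 leads through the methylene carbon C7 to the alkyne carbons C1 and C8. In the pentafluorophenyl member and the 4-methoxyphenyl member alike, the bond C8-S3 forms and the bond C7-O6 breaks in the same step. C1-C7 rises to a double bond, and so does O6-S3, with O6 remaining on sulfur. C8-C1 is drawn triple in the reactant and double in the product. Through the new bond, S3, O6, C7, C1 and C8 form a ring of five atoms at the transition state.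

The one change between the members is the aryl group, which sits directly on C8, an atom at which a new bond forms. The pentafluorophenyl member bears a benzene ring with fluorine on each of its five free ring carbons. The 4-methoxyphenyl member bears a benzene ring with a methoxy group opposite the point of attachment to C8. Each product is an allenyl sulfone: C8, C1 and C7 make up the allene, with C7 as its methylene end, and C8 carries the aryl group and the ethylsulfonyl group, in which S3 has two doubly bonded oxygens.

One set of geometries, from B3LYP-D3(BJ)/def2-SVP, serves both levels; no lower barrier is named where the two lie within 1.0 kcal/mol; the two barriers have the same kind of zero: the reactant at its lowest located minimum; the numbers compared are electronic energies in the gas phase.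

For the pentafluorophenyl member the barrier at B3LYP/def2-SVP is 38.6 kcal/mol, for the 4-methoxyphenyl member it is 36.8 kcal/mol: the 4-methoxyphenyl member has the lower barrier, by 1.8 kcal/mol.

At B3LYP-D3(BJ)/def2-SVP the barrier is 35.1 kcal/mol for the pentafluorophenyl member and 34.0 kcal/mol for the 4-methoxyphenyl member; the gap is 1.1 kcal/mol, and the lower barrier is the 4-methoxyphenyl member's.

With the change of level the pentafluorophenyl member's barrier moves by -3.5 kcal/mol and the 4-methoxyphenyl member's by -2.8 kcal/mol; the 4-methoxyphenyl member's barrier less the pentafluorophenyl member's makes a gap of -1.8 kcal/mol before the change and of -1.1 kcal/mol after, a move of 0.7 kcal/mol.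

Over 39 counted pairs, made of 33 reactions of this class, 2.5 kcal/mol is the median size of a barrier's move and 0.2 kcal/mol that of a gap's; eight of ten gaps move by 0.7 kcal/mol or less; among the 13 pairs with a called gap at B3LYP/def2-SVP the order is the same at B3LYP-D3(BJ)/def2-SVP for 11, the other way round for none and too close to call for 2; this pair is one of those counted.

Where a further pair of the class comes in, the gap at B3LYP/def2-SVP carries over to B3LYP-D3(BJ)/def2-SVP as it is, within 0.7 kcal/mol in eight cases of ten; the barriers themselves move at least twice as far: 2.5 kcal/mol in the median against 0.2 kcal/mol; how true either level is lies outside these numbers.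

For this pair the gap's move is 0.7 kcal/mol: within the 0.7 kcal/mol that covers eight cases of ten; the pair's order holds: the 4-methoxyphenyl member has the lower barrier at B3LYP/def2-SVP and at B3LYP-D3(BJ)/def2-SVP.

How often such an estimate holds was counted on some computed cases of the class; for further cases it may hold less often.

A basis as small as def2-SVP describes oxidised sulfur poorly. On the same geometries the more reliable ωB97M-V/def2-TZVP gives barriers of 27.3 kcal/mol for the pentafluorophenyl member and 34.8 kcal/mol for the 4-methoxyphenyl member. By those values the pentafluorophenyl member has the lower barrier, the reverse of the order found above.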